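Every bond stays in place across this step, and both ends share one drawing: `Cc1ccc(Nc2nc(N)nc([CH2:8][N:6]3[CH2:3][CH2:4][CH:1]([CH2:7]c4ccccc4)[CH2:2][CH2:5]3)n2)cc1`. The moving part is the ring path C4-C3-N6-C5-C2-C1, closed by the C1-C4 bond; C8 joins N6 to the triazine, and C7 joins C1 to the phenyl ring. The motion is a piperidine ring leaving its chair. In the chair, C8 on N6 is axial and C7 on C1 is equatorial.

The forecaster takes this chair as the poorer of the two, with the bulky triazinylmethyl arm pressing on the axial hydrogens of C2 and C4, and reasons that this strain lifts the start and trims both the barrier and the end-minus-start energy relative to a plain carbon ring. The forecaster expects the benzyl arm to stay pseudo-equatorial, far from the action, its phenyl ring perhaps shifting a little to avoid new eclipsing. Nitrogen helps too, in the forecaster's view: N6 bears only a lone pair on one side, torsion about its carbon-nitrogen bonds costs less, and the half-chair-like passage eclipses fewer hydrogen pairs. Starting from the barrier of a carbon ring, the forecaster takes off a little for nitrogen and then most of the axial strain, which the transition state keeps only in part. For the product, the forecaster begins with the usual gap between a twist-boat and a chair and removes much of the axial penalty as C8 moves to a pseudo-equatorial or isoclinal place. The flexible triazine arm may keep some gas-phase contact with the ring, a small extra in the forecaster's reckoning.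

Barriers are gas-phase electronic energies above the starting form; a free energy is named as such. OrbMol v2, a neural network potential taught on ωB97M-V/def2-TZVPD results, gave the structures and energies; only one starting conformer was followed. The ring starts as a chair and ends as a twist-boat. In the chair the total pucker of the ring is 0.55 Å, at the transition state 0.54 Å, in the twist-boat 0.77 Å. In the chair the total of the bond angles around N6 is about 335°, at the transition state 339°, in the twist-boat about 335°. We now read a 10.1 kcal/mol barrier in electronic energy, alongside 11.7 kcal/mol as a free energy of activation (298 K, low modes after Grimme). The forecast of 8.5 kcal/mol for the barrier was 1.6 kcal/mol too low. The step ends 5.1 kcal/mol above where it began in electronic energy. Counted in free energy, end minus start is 5.3 kcal/mol. The forecast of 3.2 kcal/mol for end minus start was 1.9 kcal/mol too low. On our board we also write 5.0 kcal/mol in electronic energy for the reverse step. Other ways out of this chair, and the other chair, were not computed.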